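`C[C:4](=[O:2])[N:1](c1cccc(F)c1)[SiH3:3]>>C/[C:4]([O:2][SiH3:3])=[N:1]\c1cccc(F)c1`

`C[C:4](=[O:2])[N:1](c1ccc(C#N)cc1)[SiH3:3]>>C/[C:4]([O:2][SiH3:3])=[N:1]\c1ccc(C#N)cc1`

One class holds both reactions shown: taken from left to right as drawn, either one is a 1,3-shift of a silyl group from nitrogen to oxygen.

Single change between the two structures: the aryl group on N1, a 3-fluorophenyl ring in the 3-fluorophenyl member and a 4-cyanophenyl ring in the 4-cyanophenyl member. Everything I note next is the same for both members. Left-hand side: an amide whose nitrogen N1 carries the silyl group, with the carbonyl oxygen O2 on C4. Right-hand side: a silyl imidate, an isomer of the left-hand side, with the silyl group on O2 and an imine nitrogen N1 on C4. Bonds: Si3-O2 is the new bond on the right-hand side, and Si3-N1 is lost. N1-C4 rises to a double bond, and C4-O2 drops to a single bond. Now the varied group. On both sides of each reaction the ring is bonded directly to N1, an atom whose bonds change, through one ring carbon. The substituent that tells the two rings apart stands off the reacting atoms: the fluorine is meta to that ring carbon, and the cyano group is para to it.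

For both members the reaction energy is taken between the reactant and the product, each at its lowest located minimum, right-hand side less left-hand side; the same structures, those optimised at B3LYP-D3(BJ)/def2-SVP, are used at both levels; the four reaction energies are electronic energies, computed for the gas phase; two reaction energies within 1.0 kcal/mol of each other are too close to call; otherwise the more negative one is named as the lower.

Taken at B3LYP-D3(BJ)/def2-SVP, the reaction energy is 2.4 kcal/mol in the 3-fluorophenyl member's case and 1.1 kcal/mol in the 4-cyanophenyl member's: a difference of 1.3 kcal/mol, and the 4-cyanophenyl member lies lower.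

At B3LYP-D3(BJ)/def2-TZVP the reaction energy of the 3-fluorophenyl member is 0.7 kcal/mol and that of the 4-cyanophenyl member -0.5 kcal/mol; the difference comes to 1.2 kcal/mol, and the lower value belongs to the 4-cyanophenyl member.

The 4-cyanophenyl member's reaction energy less the 3-fluorophenyl member's equals the energy of an exchange on paper, in which the 4-cyanophenyl member's reaction runs forwards and the 3-fluorophenyl member's backwards.

Putting B3LYP-D3(BJ)/def2-TZVP in place of B3LYP-D3(BJ)/def2-SVP shifts the 3-fluorophenyl member's reaction energy by -1.7 kcal/mol and the 4-cyanophenyl member's by -1.6 kcal/mol; that takes the difference from -1.3 kcal/mol to -1.2 kcal/mol: a change of 0.1 kcal/mol.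

For 244 counted pairs from 171 reactions of the class, signs aside, the median is 1.7 kcal/mol for a reaction energy's shift and 0.2 kcal/mol for a difference's change, and 0.6 kcal/mol bounds the change in eight pairs out of ten; for the 119 pairs that can be ranked at B3LYP-D3(BJ)/def2-SVP, the ranking at B3LYP-D3(BJ)/def2-TZVP is the same in 104, reversed in none and too close to call in 15; the pairs counted for the class include this pair.

If a further pair from the class is to be judged, the difference at B3LYP-D3(BJ)/def2-SVP serves as the estimate at B3LYP-D3(BJ)/def2-TZVP, to within 0.6 kcal/mol eight times out of ten; in 104 of the 119 ranked pairs the lower member stays the same; a difference changes by 0.2 kcal/mol in the median, a reaction energy on its own shifts by 1.7 kcal/mol: at least twice as much; the 0.6 kcal/mol reflects how the differences scatter, not how accurate either level is.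

The rule, applied to this pair, misses by 0.1 kcal/mol, within the 0.6 kcal/mol allowed; and the 4-cyanophenyl member keeps the lower reaction energy from B3LYP-D3(BJ)/def2-SVP to B3LYP-D3(BJ)/def2-TZVP.

How often such an estimate holds was counted on some computed cases of the class; for further cases it may hold less often.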